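`O=c1o[cH:4][cH:7][c:2](-c2ccccc2)[cH:3]1.OC[C:6]#[CH:8]`

In the pyrone ring a phenyl group sits on C2, the carbonyl carbon is bonded to C3 and the ring oxygen is bonded to C4, while on the alkyne a hydroxymethyl group sits on C6 and a hydrogen on C8. The reaction as drawn is `O=c1o[cH:4][cH:7][c:2](-c2ccccc2)[cH:3]1.OC[C:6]#[CH:8]>>O=C1O[C@H:4]2[CH:7]=[C:2](c3ccccc3)[C@@H:3]1[C:6](CO)=[CH:8]2`. As drawn, from left to right, this step is a Diels-Alder reaction of a 2-pyrone with an alkyne.

The six-membered ring of the pyrone runs from the ring oxygen through C4, C7, C2 and C3 to the carbonyl carbon. C3 and C4 are the two ends of the carbon chain C3, C2, C7, C4, and each carries one hydrogen. C7 also carries one hydrogen, and C2 carries none. The alkyne has three carbons: C8 at its end, C6 in the middle, and a methylene carbon on C6 that bears the hydroxyl group.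

Two bonds form between the two molecules: C3-C6 and C4-C8. The ring carbon beside the carbonyl carbon thus joins the alkyne carbon with the hydroxymethyl group, and the ring carbon beside the ring oxygen joins the hydrogen-bearing end of the alkyne. Within the pyrone, C3-C2 drops to a single bond, C7-C4 drops to a single bond, and C2-C7 rises to a double bond. In the alkyne, C6-C8 drops from a triple to a double bond. No bond breaks in the step as drawn.

New in the product is a six-membered carbocycle through C3, C2, C7, C4, C8 and C6, bridged across C3 and C4 by the lactone unit of carbonyl carbon and ring oxygen. C3 and C4 are now its bridgeheads, each bearing one hydrogen and drawn with a defined configuration, and the phenyl group on C2 and the hydroxymethyl group on C6 each stand on a carbon of a ring double bond.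

Counted from the separated molecules: electronic energies, gas phase, geometries from B3LYP-D3(BJ)/def2-SVP throughout. This step's barrier is 21.6 kcal/mol at M06-2X/def2-TZVP and 21.0 kcal/mol at ωB97M-V/def2-TZVP: it moves by -0.6 kcal/mol. Of its class 163 steps are computed alike: for them that move has a median of -0.5 kcal/mol, and eight of ten lie between -1.0 kcal/mol and -0.1 kcal/mol: this step lies inside that span. Between M06-2X/def2-TZVP and ωB97M-V/def2-TZVP the class's median move is small, -0.5 kcal/mol: on a next step of this class computed alike it is the allowance that counts: 0.5 kcal/mol around the barrier at M06-2X/def2-TZVP with the median added, as in eight of ten or more of these steps. For this step too the sum came within the allowance: 21.1 kcal/mol, 0.1 kcal/mol from its barrier at ωB97M-V/def2-TZVP; without the median added the miss is 0.6 kcal/mol; this step is one of the 163 steps counted.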